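In `C[N+:2](=[CH2:7])[N-:8]C(=O)C(F)(F)F.CNC(=O)[CH:9]=[CH2:4]>>CNC(=O)[C@H:9]1[CH2:7][N:2](C)[N:8](C(=O)C(F)(F)F)[CH2:4]1`, N2 carries a methyl group and the methylene carbon C7, N8 carries a trifluoroacetyl group, C9 carries a methylcarbamoyl group, and C4 is a bare methylene. The step drawn here, read from left to right, is a 1,3-dipolar cycloaddition of an azomethine imine to an alkene. C7-C9 forms and N8-C4 forms, while C7-N2 and C9-C4 each drop to a single bond. The product is a five-membered ring with two adjacent nitrogens.

The forecaster reasoned that the trifluoroacetyl group on N8 would lower the occupied orbital of the dipole and that the unsubstituted C7 would add to its reactivity. The amide on C9 was thought to activate the alkene modestly. The forecaster concluded that the barrier should be that of a reactive dipole meeting a modestly activated alkene. In the forecaster's view the step would trade two pi bonds for two new single bonds and give up the charge separation of the dipole. The forecaster inferred that the ring closure should release energy.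

The transition state treated in the calculation is exo, with the amide carbonyl group on C9 s-trans to the reacting C9-C4 double bond. Energies are quoted on one footing: the setting, unless another is named: electronic energy, ωB97M-V/def2-TZVP//B3LYP-D3(BJ)/def2-SVP, the gas phase, with a barrier measured from the separated molecules. For the saddle point the calculation finds a barrier of 8.5 kcal/mol in electronic energy above the separated molecules at ωB97M-V/def2-TZVP//B3LYP-D3(BJ)/def2-SVP in the gas phase. The blind forecast of 12.0 kcal/mol for the barrier in electronic energy above the separated molecules at ωB97M-V/def2-TZVP//B3LYP-D3(BJ)/def2-SVP in the gas phase turned out 3.5 kcal/mol too high.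

Zero-point energy is the first term to enter, and with it the saddle point stands at a barrier of 10.1 kcal/mol in electronic energy with zero-point energy above the separated molecules at ωB97M-V/def2-TZVP//B3LYP-D3(BJ)/def2-SVP in the gas phase. Enthalpy comes next, with a barrier of 9.5 kcal/mol in enthalpy above the separated molecules at ωB97M-V/def2-TZVP//B3LYP-D3(BJ)/def2-SVP in the gas phase. The quantity that enters a rate expression comes next: the difference between the saddle point and the separated molecules at a stated temperature and standard state. The step then has a barrier of 23.9 kcal/mol in free energy (harmonic, 1 atm) above the separated molecules at ωB97M-V/def2-TZVP//B3LYP-D3(BJ)/def2-SVP in the gas phase. A change of standard state brings a barrier of 22.0 kcal/mol in free energy (harmonic, 1 M) above the separated molecules at ωB97M-V/def2-TZVP//B3LYP-D3(BJ)/def2-SVP in the gas phase. The treatment of the low modes brings a barrier of 24.4 kcal/mol in free energy (low modes after Grimme, 1 atm) above the separated molecules at ωB97M-V/def2-TZVP//B3LYP-D3(BJ)/def2-SVP in the gas phase, and the same treatment at the other standard state brings a barrier of 22.5 kcal/mol in free energy (low modes after Grimme, 1 M) above the separated molecules at ωB97M-V/def2-TZVP//B3LYP-D3(BJ)/def2-SVP in the gas phase. At B3LYP-D3(BJ)/def2-SVP in the gas phase, free energy (harmonic, 1 atm) in place of electronic energy raises the barrier, counted from the separated molecules, by 15.4 kcal/mol.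

The level of theory is the next thing to vary. One set of structures, the saddle point and the minima on both sides as optimised at B3LYP-D3(BJ)/def2-SVP, gives a barrier in electronic energy above the separated molecules in the gas phase of 2.2 kcal/mol at B3LYP-D3(BJ)/def2-SVP, 7.4 kcal/mol at B3LYP-D3(BJ)/def2-TZVP, 9.0 kcal/mol at M06-2X/def2-TZVP and 8.5 kcal/mol at ωB97M-V/def2-TZVP. One comparison stays within a single functional: set against B3LYP-D3(BJ)/def2-SVP, B3LYP-D3(BJ)/def2-TZVP//B3LYP-D3(BJ)/def2-SVP raises the barrier, counted from the separated molecules, by 5.2 kcal/mol; both barriers are in electronic energy in the gas phase. Another changes the functional as well: set against B3LYP-D3(BJ)/def2-SVP, M06-2X/def2-TZVP//B3LYP-D3(BJ)/def2-SVP raises the barrier, counted from the separated molecules, by 6.8 kcal/mol; both barriers are in electronic energy in the gas phase.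

The path ends with a reaction energy that comes to -36.3 kcal/mol in electronic energy between the minima at the two ends of the path at ωB97M-V/def2-TZVP//B3LYP-D3(BJ)/def2-SVP in the gas phase. The same minima show a reaction energy that comes to -31.7 kcal/mol in electronic energy between the minima at the two ends of the path at B3LYP-D3(BJ)/def2-SVP in the gas phase. The calculation adds a reaction energy that comes to -46.6 kcal/mol in electronic energy between the separate, relaxed molecules of the two sides at ωB97M-V/def2-TZVP//B3LYP-D3(BJ)/def2-SVP in the gas phase. The blind forecast of -40.0 kcal/mol for the reaction energy in electronic energy between the separate, relaxed molecules of the two sides at ωB97M-V/def2-TZVP//B3LYP-D3(BJ)/def2-SVP in the gas phase turned out 6.6 kcal/mol too high.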